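How much does the barrier of this step depend on the kind of calculation, and what allowance do I make on a next step of its kind?

Start with the drawing: `Br[B:9](Br)[CH:6]1[CH:3]=[CH:8][CH:1]=[CH:7]1>>Br[B:9](Br)[CH:3]1[CH:6]=[CH:7][CH:1]=[CH:8]1`. The ring holds five carbons. C6 is its saturated carbon and bears a hydrogen and the boron atom B9, which carries two bromines. The ring neighbours of C6 are C3 and C7, and the double bonds of the ring are C3-C8 and C1-C7.

The step drawn here, read from left to right, is a [1,5]-sigmatropic shift of a boryl group around a cyclopentadiene ring. The molecules on the two sides of this step are the same, though atoms have changed places: the step is degenerate.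

Now take the bonds one at a time. B9-C6 breaks and B9-C3 forms. C3-C8 drops to a single bond and C1-C7 drops to a single bond, while C6-C7 rises to a double bond and C8-C1 rises to a double bond. In the product, C3 is the saturated carbon, bearing B9 and a hydrogen, and C6 bears its hydrogen alone.

Gas phase, electronic energies, barriers from the reactant at its lowest located minimum; the geometries come from B3LYP-D3(BJ)/def2-SVP. 6.3 kcal/mol at B3LYP/def2-SVP, 5.8 kcal/mol at B3LYP-D3(BJ)/def2-SVP: this step's barrier moves by -0.5 kcal/mol between the two. Of its class 92 steps are computed alike: for them that move has a median of +0.1 kcal/mol, and eight of ten lie between -0.9 kcal/mol and +0.8 kcal/mol: this step lies inside that span. The class's median move, +0.1 kcal/mol, is slight, and the allowance is what counts; take what B3LYP/def2-SVP gives for the barrier of a next step computed alike, add the class's median, and the result estimates the B3LYP-D3(BJ)/def2-SVP barrier within an allowance of 1.0 kcal/mol: eight of ten or more of the steps counted came within the allowance. This step's own barriers, 6.3 kcal/mol at B3LYP/def2-SVP and 5.8 kcal/mol at B3LYP-D3(BJ)/def2-SVP, differ by 0.5 kcal/mol; the class's median added gives a sum of 6.4 kcal/mol, 0.6 kcal/mol away: within the allowance; here the barrier at B3LYP/def2-SVP taken as it is lies nearer than the sum. This step is not among the 92 steps counted.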